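`C/[N:2]=[CH:8]/[CH:9]=[C:6](/Cl)[CH3:1]`

What changes in this hydrogen shift when the group on C6 is chloro in one molecule and 3-nitrophenyl in the other?

The two structures differ in one group, the one on C6: chloro in one member, 3-nitrophenyl in the other. The chloro member runs as `C/[N:2]=[CH:8]/[CH:9]=[C:6](/Cl)[CH3:1]>>C[NH:2]/[CH:8]=[CH:9]\[C:6](Cl)=[CH2:1]`, and the 3-nitrophenyl member goes from `C/[N:2]=[CH:8]/[CH:9]=[C:6](\[CH3:1])c1cccc([N+](=O)[O-])c1` to `[CH2:1]=[C:6](/[CH:9]=[CH:8]\[NH:2]C)c1cccc([N+](=O)[O-])c1`. In both, H1 leaves C1 and lands on N2: H1-C1 breaks and H1-N2 forms. C1-C6 rises to a double bond, C6-C9 drops to a single bond, C9-C8 rises to a double bond and C8-N2 drops to a single bond. C6 holds neither of the two bonds to H1. It is bonded directly to C1, the carbon that gives H1 up.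

Two questions stand open. How high is the barrier with each group on C6? And how far has each bond to H1 come at the transition state?

For the energies, the level is ωB97M-V/def2-TZVP//B3LYP-D3(BJ)/def2-SVP in the gas phase, the energies are given in electronic energy and a barrier is counted from the reactant at its lowest located minimum, unless something else is named. Now the barrier itself: going from the 3-nitrophenyl member to the chloro member raises the barrier in electronic energy above the reactant at its lowest located minimum at ωB97M-V/def2-TZVP//B3LYP-D3(BJ)/def2-SVP in the gas phase by 1.1 kcal/mol, from 27.4 kcal/mol to 28.5 kcal/mol.

Next, the transition state of each member, with H1 between C1 and N2. For the bonds and atoms, the bond orders are of Wiberg's kind, in the IAO basis and the charges are IAO charges, at B3LYP-D3(BJ)/def2-SVP. C1 is bonded to the carbon that carries the group. The bond to ask about is H1-C1, then H1-N2, and with them the charges on H1, C1 and N2. Side by side, the two members are about the same in the share of its change in bond order that H1-N2 has made, the share of its change in bond order that H1-C1 has made, the charge on H1, the charge on C1 and the charge on N2, all at the transition state. Inside the 3-nitrophenyl member, H1-C1 and H1-N2 are about equally far along at the transition state of the 3-nitrophenyl member. Where on the path does the saddle point stand? The transition state is central in both members.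

Then comes the end of the step: the reaction energy in electronic energy between the reactant and the product, each at its lowest located minimum at ωB97M-V/def2-TZVP//B3LYP-D3(BJ)/def2-SVP in the gas phase for the 3-nitrophenyl member, 1.7 kcal/mol, is lower than that for the chloro member, 3.9 kcal/mol. Finally, the two barriers once more: the barrier in electronic energy above the reactant at its lowest located minimum at B3LYP-D3(BJ)/def2-SVP in the gas phase for the 3-nitrophenyl member, 24.2 kcal/mol, and that for the chloro member, 25.1 kcal/mol, are about the same.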